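`C[C:1](C#N)=[N+:8]=[N-:2].C[CH:7]=[S:9]`

C1 of the diazo compound carries a methyl group and a cyano group and is doubly bonded to N8, which is doubly bonded in turn to the terminal N2. N8 bears the formal positive charge and N2 the formal negative charge. In the other molecule, C7 carries a methyl group and one hydrogen and is doubly bonded to S9, the terminal atom of a thiocarbonyl group. The two molecules combine as `C[C:1](C#N)=[N+:8]=[N-:2].C[CH:7]=[S:9]>>C[C@@:1]1(C#N)[N:8]=[N:2][C@@H:7](C)[S:9]1`. As drawn, from left to right, this step is a 1,3-dipolar cycloaddition of a diazo compound to a thiocarbonyl group. Two bonds form, C1-S9 and N2-C7, and the product holds a ring of five atoms: C1, N8, N2, C7 and S9. C1-N8 drops to a single bond, and S9-C7 drops to a single bond. In the ring, C1 keeps its methyl and cyano groups, and C7 keeps its methyl group and hydrogen.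

How high is the climb to the saddle point between these structures? From which starting point is it counted? What happens to the number when the electronic method changes, and when a surrounding medium enters? Where does the step end?

To put a number on the climb, a convention is needed: here the level is ωB97M-V/def2-TZVP//B3LYP-D3(BJ)/def2-SVP in the gas phase, energies are told in electronic energy and a barrier is measured from the separated molecules, save where something else is named. The calculation gives a barrier that comes to 6.1 kcal/mol in electronic energy above the separated molecules at ωB97M-V/def2-TZVP//B3LYP-D3(BJ)/def2-SVP in the gas phase. The separated molecules are one starting point, and the complex formed by the two partners is another. The same saddle point has a barrier that comes to 9.8 kcal/mol in electronic energy above the complex of the two partners at ωB97M-V/def2-TZVP//B3LYP-D3(BJ)/def2-SVP in the gas phase. How far apart do the two zeros lie? Counted from the complex of the two partners the barrier in electronic energy at B3LYP-D3(BJ)/def2-SVP in the gas phase is 5.7 kcal/mol higher than counted from the separated molecules. Keep basis-set superposition in mind: with a double-zeta basis, partners that sit close use each other's basis functions, so the complex and the saddle point both come out a few kcal/mol too low relative to the separated molecules.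

The starting point is one variable and the electronic method is another. What does the saddle point give when the structures stay fixed and the method changes? On the geometries optimised at B3LYP-D3(BJ)/def2-SVP, the saddle point's and those of the minima on both sides, the barrier in electronic energy above the separated molecules in the gas phase comes to 2.6 kcal/mol at B3LYP-D3(BJ)/def2-SVP, 4.5 kcal/mol at M06-2X/6-31G(d), 3.6 kcal/mol at PBE0-D3(BJ)/def2-TZVP and 6.1 kcal/mol at ωB97M-V/def2-TZVP. Two of these values can also be read as shifts. From B3LYP-D3(BJ)/def2-SVP to M06-2X/6-31G(d)//B3LYP-D3(BJ)/def2-SVP the barrier, counted from the separated molecules, rises by 1.9 kcal/mol; both barriers are in electronic energy in the gas phase. Next, from B3LYP-D3(BJ)/def2-SVP to PBE0-D3(BJ)/def2-TZVP//B3LYP-D3(BJ)/def2-SVP the barrier, counted from the separated molecules, moves by 1.0 kcal/mol: the two values count as about the same; both barriers are in electronic energy in the gas phase.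

The surrounding medium enters in three forms. The barrier, counted from the separated molecules, rises by 1.8 kcal/mol on the way from the gas phase into a conductor-like polarizable continuum model of acetonitrile, at B3LYP-D3(BJ)/def2-SVP, in electronic energy. In the second form, the barrier, counted from the separated molecules, rises by 1.5 kcal/mol on the way from the gas phase into the SMD (solvation model based on density) continuum model of acetonitrile, at B3LYP-D3(BJ)/def2-SVP, in electronic energy. In the third, the barrier, counted from the separated molecules, moves by 1.0 kcal/mol on the way from the gas phase into a conductor-like polarizable continuum model of toluene, at B3LYP-D3(BJ)/def2-SVP, in electronic energy: the two values count as about the same.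

There remains the end of the path. The step has a reaction energy of -22.0 kcal/mol in electronic energy between the minima at the two ends of the path at B3LYP-D3(BJ)/def2-SVP in the gas phase. The step has a reaction energy of -30.6 kcal/mol in electronic energy between the minima at the two ends of the path at ωB97M-V/def2-TZVP//B3LYP-D3(BJ)/def2-SVP in the gas phase.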